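The forecaster thought first of an insertion: a carbon-hydrogen bond of the small partner would be laid across the two ends of the cumulated carbon-nitrogen-carbon unit in one go. For my own bookkeeping, here is what the drawn structures say. The reaction is `C[C-:2]=[N+:7]=[C:1](N)CO.[CH4:8]>>C[C:2](=[N:7][CH:1](N)CO)[CH3:8]`. Partner A is `C[C-:2]=[N+:7]=[C:1](N)CO`, which bears C1, C2 and N7, and partner B is `[CH4:8]`, which bears C8 and H8. C2 carries the formal negative charge and a methyl group, N7 carries the formal positive charge, and C1 carries the amino group and the hydroxymethyl group. Three bonds are on the list of drawn changes. C8-C2 forms. C1-H8 forms. C8-H8 breaks. The reacting atoms C1, N7, C2, C8 and H8 make up a ring of five atoms at the saddle point, with H8 passing from C8 to C1.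

Now the reasoning toward the barrier. The forecaster reasoned that the small hydrocarbon would be about the poorest partner one could pick. It reasoned that the bond to H8 should be strong and unpolarized, and that no neighbouring group would steady the charge building on C8 as that bond stretches. The forecaster pictured H8 moving with hydride character toward C1, while the methyl fragment would move with cationic character toward C2. The amino group on C1 was thought to donate into the cumulated unit, so C1 should pull less on H8. The methyl group on C2 was expected to help the attack on C8 a bit, but the forecaster judged that this could not make up for the inert partner. The barrier was therefore expected to sit above that of an ordinary cycloaddition of the same dipole.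

Then the position of the saddle point. The forecaster reasoned that the step should release a lot of energy, since a charge-separated cumulene would turn into a neutral imine with two new sigma bonds. That should push the transition state toward the reactant side. Against this, the forecaster argued that the bond to H8 would have to stretch a good way before any stabilization shows up. The guess was a transition state in the middle of the path. For the two bonds to H8, the forecaster expected the breaking one to be stretched but still the shorter of the pair, and the forming one was expected to be the longer.

On to the calculation, geometry before energies. The located saddle point has a single imaginary frequency of 1475i cm-1, and it shows C8-C2 at 2.40 Å and C1-H8 at 1.39 Å and C8-H8 at 1.38 Å at the transition state. For reference, the path starts from a C8-H8 distance of 1.10 Å at the reactant end of the path and finishes with a C1-H8 distance of 1.11 Å at the product end of the path. What moves in the imaginary mode? C1-H8 makes up 49% of the stretching of the three forming and breaking bonds in the imaginary mode, and C8-H8 makes up 51% of the stretching of the three forming and breaking bonds in the imaginary mode. A note on definitions: by bond order is meant the Wiberg bond order in the IAO basis, by charge the IAO charge, at B3LYP-D3(BJ)/def2-SVP. With that fixed, the three forming and breaking bonds have made 42% of their change in bond order on average at the transition state. As for the course of the path, along the path the bonds change in one stage.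

Conventions for the energies: the level is ωB97M-V/def2-TZVP//B3LYP-D3(BJ)/def2-SVP in the gas phase and the energies are given in electronic energy, unless something else is named; a barrier is counted from the complex of the two partners. The calculation gives a barrier of 43.6 kcal/mol in electronic energy above the complex of the two partners at ωB97M-V/def2-TZVP//B3LYP-D3(BJ)/def2-SVP in the gas phase. For the whole step it gives a reaction energy of -47.7 kcal/mol in electronic energy between the minima at the two ends of the path at ωB97M-V/def2-TZVP//B3LYP-D3(BJ)/def2-SVP in the gas phase. What does it cost to bend each partner into its saddle-point shape? The electronic distortion energy of partner A at B3LYP-D3(BJ)/def2-SVP in the gas phase, 35.6 kcal/mol, is larger than that of partner B, 25.7 kcal/mol. Set against these costs, the calculation gives an electronic interaction energy of -23.4 kcal/mol between the two distorted partners at the transition state at B3LYP-D3(BJ)/def2-SVP in the gas phase.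

Verdicts, item by item. On the barrier: the blind forecast of 42.0 kcal/mol for the barrier in electronic energy above the complex of the two partners at ωB97M-V/def2-TZVP//B3LYP-D3(BJ)/def2-SVP in the gas phase came out 1.6 kcal/mol too low, which counts as a hit. On the position of the saddle point: the blind forecast that the transition state would be central holds: this is a central transition state. On the forming bond to H8: the blind forecast of 1.45 Å for C1-H8 at the transition state came out 0.06 Å too long, which counts as a hit. On the breaking bond to H8: the forecast of 1.35 Å for C8-H8 came out 0.03 Å too short, which counts as a hit.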